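`C[S:1]C.[CH3:2][F:9]`

I start with what is drawn. S1 is a sulfur atom that carries two methyl groups. C2 is a methyl carbon: three hydrogens and one fluorine, F9, sit on it. The step as drawn is `C[S:1]C.[CH3:2][F:9]>>C[S+:1](C)[CH3:2].[F-:9]`. As drawn, from left to right, this step is a bimolecular alkylation of a sulfide by an alkyl halide to a sulfonium salt. On the left the sulfur is neutral. On the right it bears a positive charge, and F9 stands alone as an anion. I count two bonds at stake and keep them in view. S1-C2 forms. C2-F9 breaks.

Now I ask what one would expect from these structures alone. The forecaster reasoned that fluorine should be a poor leaving group. It argued that the carbon-fluorine bond should be short, strong and costly to break. The forecaster judged that dimethyl sulfide should be only a moderate nucleophile. It concluded that the barrier should be high on both counts. The forecaster reasoned that the resisting bond should put the transition state late. It expected C2-F9 to be substantially stretched there and S1-C2 to be already short. The forecaster argued that C2-F9 should change ahead of S1-C2, with S1-C2 catching up at the saddle and beyond. It expected a single transition state and a single continuous stage, with no intermediate.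

Now I walk the path from the reactant end. I need the terms for that. Unless something else is named, an energy here is an electronic energy at B3LYP-D3(BJ)/ma-def2-SVP (with p functions on hydrogen) in a conductor-like polarizable continuum model of acetonitrile, and a barrier is counted from the complex of the two partners; the geometries were optimised in that medium too. The bond orders are of Wiberg's kind, in the IAO basis.

I look at S1-C2 and C2-F9. 4% into the stretch of the path in which the bonds change, the electronic energy at B3LYP-D3(BJ)/ma-def2-SVP (with p functions on hydrogen) in a conductor-like polarizable continuum model of acetonitrile stands at 6.8 kcal/mol above the complex of the two partners; S1-C2 is 2.73 Å long (bond order 0.07), C2-F9 is 1.44 Å long (0.80).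

Where does the transition state lie? The transition state comes at 54% of the stretch of the path in which the bonds change. The blind forecast that the transition state would be late does not hold: the two forming and breaking bonds have made 58% of their change in bond order at the transition state, on average: by that measure (under 40% early, over 60% late) it is central; where it lies on the way, in per cent of the stretch, is another measure.

How high is the saddle? The calculation finds a barrier in electronic energy above the complex of the two partners at ωB97M-V/def2-TZVP//B3LYP-D3(BJ)/ma-def2-SVP (with p functions on hydrogen) in a conductor-like polarizable continuum model of acetonitrile that comes to 32.2 kcal/mol. Right beside it stands a barrier in electronic energy above the complex of the two partners at B3LYP-D3(BJ)/ma-def2-SVP (with p functions on hydrogen) in a conductor-like polarizable continuum model of acetonitrile that comes to 25.7 kcal/mol. The blind forecast of 30.0 kcal/mol for the barrier in electronic energy above the complex of the two partners at B3LYP-D3(BJ)/ma-def2-SVP (with p functions on hydrogen) in a conductor-like polarizable continuum model of acetonitrile came out 4.3 kcal/mol too high.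

Where does each bond reach half of its change? C2-F9 reaches half of its change at 45% of the stretch of the path in which the bonds change, and S1-C2 reaches half of its change at 52% of that stretch. As for the sequence of the two bonds, the blind forecast that C2-F9 would change before S1-C2 along the path has the numbers leaning in its favour: they put C2-F9 ahead, though not by enough on every measure for a firm call.

I go on to S1-C2 and C2-F9 at the next point. 78% into the stretch of the path in which the bonds change, the electronic energy at B3LYP-D3(BJ)/ma-def2-SVP (with p functions on hydrogen) in a conductor-like polarizable continuum model of acetonitrile stands at 20.9 kcal/mol above the complex of the two partners; S1-C2 is 2.07 Å long (bond order 0.79), C2-F9 is 2.17 Å long (0.14).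

The point at 78% of that stretch is not the path's end: its energy stands 15.7 kcal/mol above the minimum at the product end of the path. The calculation gives a 5.2 kcal/mol reaction energy in electronic energy between the minima at the two ends of the path at B3LYP-D3(BJ)/ma-def2-SVP (with p functions on hydrogen) in a conductor-like polarizable continuum model of acetonitrile. The blind forecast that the path would run in one stage holds: along the path the bonds change in one stage.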